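`FC(F)(F)c1cccc[n:9]1.Clc1ccc([C:2](=[O:6])[O:1][OH:8])cc1`

Which bonds have to be made and broken among N9, O8, O1, O6 and H8 in `FC(F)(F)c1cccc[n:9]1.Clc1ccc([C:2](=[O:6])[O:1][OH:8])cc1>>FC(F)(F)c1cccc[n+:9]1[O-:8].Clc1ccc([C:2]([OH:6])=[O:1])cc1`?

The step drawn here, read from left to right, is an oxidation of a pyridine at nitrogen to its N-oxide by a peracid.

What are the two molecules? One is the pyridine `FC(F)(F)c1cccc[n:9]1`, a six-membered ring of five carbons and the nitrogen N9. N9 bears no hydrogen, and of its two ring neighbours one carbon carries the trifluoromethyl group and the other a hydrogen. The partner is the peracid `Clc1ccc([C:2](=[O:6])[O:1][OH:8])cc1`, a benzene ring with chlorine on one carbon and, on the carbon opposite, the carbon C2.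

What sits at the reacting atoms of the peracid? C2 carries O6 by a double bond and O1 by a single bond. O1 is linked to O8, and O8 bears H8, the only hydrogen on these three oxygens.

Which bonds change? Two bonds form, N9-O8 and H8-O6. Two bonds break, O8-H8 and O8-O1. In the same step, O1-C2 rises to a double bond and C2-O6 drops to a single bond.

What is new in the products? In `[O-:8][n+:9]1ccccc1C(F)(F)F`, N9 bears O8 as its new substituent, with a formal positive charge on N9 and a formal negative charge on O8. In `[O:1]=[C:2]([OH:6])c1ccc(Cl)cc1`, a carboxylic acid, O1 is the doubly bonded oxygen on C2, and O6 bears the former H8.

The class here is one where two molecules meet at the saddle point; the barriers stand above the separated molecules, and B3LYP-D3(BJ)/def2-SVP supplied energies, geometries and harmonic frequencies, for ideal gases at 298.15 K, 1 atm each. Three terms lead from the electronic barrier to the free energy of activation: zero-point energy, thermal enthalpy, and minus the temperature times the entropy, each as a change. +11.5 kcal/mol: that is the correction of this step, whose barrier is 14.6 kcal/mol in electronic energy and 26.1 kcal/mol in free energy. Two molecules become one unit at the saddle point, so free motion turns into vibration: the entropy term alone comes to +11.9 kcal/mol. Four in five corrections among 58 counted steps of this class fall between +9.7 kcal/mol and +12.4 kcal/mol; the median is +10.2 kcal/mol; the step told here lies inside that range. Once 10.2 kcal/mol was added, the electronic barrier came within the margin, 2.2 kcal/mol, of the barrier in free energy in at least four of five counted steps; estimate a further step likewise. For this step the sum is 24.8 kcal/mol, the computed barrier 26.1 kcal/mol: a gap of 1.3 kcal/mol, inside the margin.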